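Student: When somebody quotes the barrier for hydroxide attacking this sulfonium ion, which number do they mean?

Tutor: Let us begin with the drawn structures. The cation `C[CH2:3][S+:2](C)C` has a positively charged sulfur, S2, which carries two methyl groups and one ethyl group. C3 is the methylene carbon of that ethyl group; it is bonded to S2, to a methyl group and to two hydrogens. The anion `[OH-:8]` brings the negatively charged oxygen O8. In the products, `C[CH2:3][OH:8]` and `C[S:2]C`, O8 sits on C3 and the sulfur is neutral. So O8-C3 forms and C3-S2 breaks, in the same step: `[OH-:8].C[CH2:3][S+:2](C)C>>C[CH2:3][OH:8].C[S:2]C`.

Now to your question. How high is the saddle point, and from where do we count? An anion and a cation can be taken as two separate molecules, or as the complex they form when they meet. A convention comes before any energy: what follows is electronic energy at ωB97M-V/def2-TZVP on geometries from B3LYP-D3(BJ)/ma-def2-SVP (with p functions on hydrogen) in a conductor-like polarizable continuum model of acetonitrile wherever nothing else is named, with each barrier counted from the separated molecules; the geometries were optimised in that medium too.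

With that starting point, the calculation gives a 9.4 kcal/mol barrier in electronic energy above the separated molecules at ωB97M-V/def2-TZVP//B3LYP-D3(BJ)/ma-def2-SVP (with p functions on hydrogen) in a conductor-like polarizable continuum model of acetonitrile. The same saddle point, seen from the other starting point, stands as a 20.8 kcal/mol barrier in electronic energy above the complex of the two partners at ωB97M-V/def2-TZVP//B3LYP-D3(BJ)/ma-def2-SVP (with p functions on hydrogen) in a conductor-like polarizable continuum model of acetonitrile. Both numbers belong to one structure; they differ in their zero.

How far apart do the two zeros lie at the level of the geometries themselves? There, counted from the complex of the two partners the barrier in electronic energy at B3LYP-D3(BJ)/ma-def2-SVP (with p functions on hydrogen) in a conductor-like polarizable continuum model of acetonitrile is 6.8 kcal/mol higher than counted from the separated molecules. One caution: in a basis of this size each partner borrows the other's basis functions once the two are close, which lowers the complex and the transition state by a few kcal/mol against the separated molecules (basis-set superposition).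

What remains is the method. Keep the structures fixed, keep the separated molecules as zero, and change only the level used for the energy: on the geometries optimised at B3LYP-D3(BJ)/ma-def2-SVP (with p functions on hydrogen), the saddle point's and those of the minima on both sides, the barrier in electronic energy above the separated molecules in a conductor-like polarizable continuum model of acetonitrile comes to 11.0 kcal/mol at B3LYP-D3(BJ)/ma-def2-SVP (with p functions on hydrogen), 10.4 kcal/mol at M06-2X/def2-TZVP, 8.0 kcal/mol at PBE0-D3(BJ)/def2-TZVP, 11.2 kcal/mol at ωB97X-D/def2-TZVP and 9.4 kcal/mol at ωB97M-V/def2-TZVP.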